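The step to be judged is `[Pd:2]([C@@H:6]([CH2:4]c1ccc(c2ccccc21)C(c1c(c(sc1N)C)C)=O)C(=O)OC)([Br:3])<-[P:1](C(C)(C)C)(C)C(C)(C)C>>[PdH:2]<-1(<-[CH:6](=[CH:4]1c1ccc(C(c2c(N)sc(c2C)C)=O)c2c1cccc2)C(OC)=O)([Br:3])<-[P:1](C(C)(C)C)(C(C)(C)C)C`. Begin at the thiophene end of the starting form. This ring carries an amino group and two methyl groups, and a ketone links it to a naphthalene. The opposite edge of that naphthalene bears C4, and C4 leads through C4-C6 to a carbon with a methyl ester, which bonds to the metal as C6-Pd2. Arrows in the drawing mark atoms through which ligands lend electrons to the metal, and neighbouring carbons with arrows are held side-on as one unit. In the starting complex Pd2 carries di-tert-butylmethylphosphine and bromide. The drawing leaves it out, but at the start H4 and C4 are already held by Pd2, an agostic contact. What happens here is the loss of a beta hydrogen from a palladium alkyl to the metal. In the drawing Pd2-H4 forms while C4-H4 breaks; C4 joins Pd2 as part of the bound alkene. The source of both energies and geometries is OrbMol v2, a neural network potential.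

The forecaster, given the structures, the kind of step and a remark on the starting form but no number, judged the start already primed, and reasoned that no ligand had to leave and that H4 only had to slide a short way from C4 onto the metal. It still wanted a barrier that was small but real, since a strong agostic contact at an electron-poor metal had to be given up. It liked the end for several reasons: H4 landed opposite bromide, which suited a hydride, the ester made the new alkene a good acceptor of electrons from palladium, and the aryl group on C4 conjugated with the forming double bond. Against this it set the ester's support for the carbon-metal bond at C6, which made the start a comfortable enolate-like alkyl, and the pressure of the phosphine on the alkene as it rotated into the coordination plane, though that last picture is mistaken: the alkene already lies in that plane as it forms, opposite the phosphine. Complexes of this kind, it recalled, usually lay slightly above their agostic partners, and it settled on a mildly uphill step. With the end close in energy, it placed the saddle point late, with Pd2-H4 almost a full hydride bond and C4-H4 clearly stretched.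

Now turn to the calculation, and first to the arrangement at the metal. At the start C6 stands across Pd2 from P1, at the end the former H4 from Br3; forms with the ligands rearranged were not computed. The bound alkene ends with its two groups on opposite sides of the double bond. OrbMol v2 approximates ωB97M-V/def2-TZVPD; a small network trained at that level on like steps corrected the electronic energies. The electronic energies hold no zero-point energy, and a hydrogen moves in this step. How much energy does the step demand? The scale is gas-phase electronic energy, from the starting form. The forward step has an activation barrier of 1.6 kcal/mol. One starting conformer stands behind the barrier. The guess of 6.0 kcal/mol for the barrier came out 4.4 kcal/mol too high. Where does the step end on this scale? The second minimum sits 1.8 kcal/mol below the first. The guess for end minus start, 3.0 kcal/mol, proved 4.8 kcal/mol too high. One barrier of the step, forward or back, lies near the method's error.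

How does Pd2 hold the carbons along the way? Pd2-C4 is 2.28 Å in the starting form and 2.26 Å at the top of the barrier. Pd2-C6 measures 2.16 Å at the top of the barrier, against 2.06 Å in the starting form and 2.29 Å in the final form. C6-C4 goes from 1.47 Å through 1.41 Å at the top of the barrier to 1.37 Å. What happens at the other two ligands? Pd2-P1 passes from 2.34 Å in the starting form to 2.30 Å at the top of the barrier and to 2.26 Å in the final form. Pd2-Br3 passes from 2.45 Å through 2.49 Å at the top of the barrier to 2.54 Å. At the top of the barrier the angle P1-Pd2-H4 is 86°, in the final form 75°. Where does the moving hydrogen stand on its way from C4 to Pd2? C4-H4 is 1.24 Å in the starting form and 1.65 Å at the top of the barrier. For C4-H4 in the transition structure the forecast was 1.47 Å, 0.18 Å too short. Pd2-H4 passes from 1.56 Å at the top of the barrier to 1.53 Å in the final form. For Pd2-H4 at the saddle point the forecast was 1.61 Å, 0.05 Å too long.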